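`C[C:8]#[N+:2][S-:3].N#CC[N:5]=[CH2:9]`

One partner has a methyl group on C8, and C8 is tied by a triple bond to N2, which carries a formal positive charge. N2 is bonded to S3, the end atom, which carries a formal negative charge. The other partner has a double bond between N5 and C9. C9 is a methylene end with two hydrogens. N5 carries a cyanomethyl group, and its cyano group stands one carbon away from N5 and is drawn alike on both sides.

Written out, the step is `C[C:8]#[N+:2][S-:3].N#CC[N:5]=[CH2:9]>>C[C:8]1=[N:2][S:3][N:5](CC#N)[CH2:9]1`.

The step drawn here, read from left to right, is a 1,3-dipolar cycloaddition of a nitrile sulfide to an imine.

This way round is computed here as a rival to the other one; whether partners of these two kinds take it in an experiment is not said here.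

Reading the labels, two bonds form: C8-C9 joins the carbon of the nitrile sulfide to the methylene end of the imine, and S3-N5 joins the sulfur to the imine nitrogen. Of the three atoms C8, N2 and S3, the two outer ones take a new bond and N2 takes none. N5 and C9, the two atoms of the double bond, take one new bond each. The drawn product `C[C:8]1=[N:2][S:3][N:5](CC#N)[CH2:9]1` is a five-membered ring. That ring holds one sulfur, two nitrogens and two carbons, with the methyl group on a ring carbon and the cyanomethyl group on a ring nitrogen. In it, S3 has N2 and N5 as neighbours. C9-N5 drops to a single bond. C8-N2, triple in the reactant as drawn, is double in the ring. The charges drawn on N2 and S3 are gone.

What the drawing leaves open is the height of the climb and the place of its top. For the numbers, the level is B3LYP-D3(BJ)/def2-SVP in the gas phase and the energies are given in electronic energy, unless something else is named; a barrier is counted from the complex of the two partners. By bond order is meant the Wiberg bond order in the IAO basis.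

Look at the atom pairs C8 with C9 and S3 with N5: in the calculation, at 26% of the stretch of the path in which the bonds change the electronic energy at B3LYP-D3(BJ)/def2-SVP in the gas phase is 15.2 kcal/mol above the complex of the two partners, with C8-C9 at 2.27 Å (bond order 0.19), S3-N5 at 2.70 Å (0.16).

Where does the transition state lie? The transition state comes at 39% of the stretch of the path in which the bonds change.

How high is it? The calculation gives a barrier of 17.4 kcal/mol in electronic energy above the complex of the two partners at B3LYP-D3(BJ)/def2-SVP in the gas phase. Beside it stands a barrier of 21.8 kcal/mol in electronic energy above the complex of the two partners at ωB97M-V/def2-TZVP//B3LYP-D3(BJ)/def2-SVP in the gas phase.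

How far have the two forming bonds come there? The two forming bonds have made 35% of their change in bond order at the transition state, on average: by that measure (under 40% early, over 60% late) it is early; where it lies on the way, in per cent of the stretch, is another measure. Along the path the bonds change in one stage.

Look again at the pairs C8-C9 and S3-N5: at 75% of the stretch of the path in which the bonds change the electronic energy at B3LYP-D3(BJ)/def2-SVP in the gas phase is 0.3 kcal/mol above the complex of the two partners, with C8-C9 at 1.58 Å (bond order 0.91), S3-N5 at 2.31 Å (0.68).

At 75% of that stretch the path is not yet at its end: the energy there lies 20.3 kcal/mol above the minimum at the product end of the path. The full path carries a reaction energy of -20.0 kcal/mol in electronic energy between the minima at the two ends of the path at B3LYP-D3(BJ)/def2-SVP in the gas phase. This step's reaction energy is better taken from ωB97M-V/def2-TZVP, which on the same geometries gives -29.4 kcal/mol.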